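`F[C:9]([CH:5]=[CH2:4])=[CH2:1].CC(C)C(=O)[CH:8]=[CH2:2]`

We begin with what sits on the reacting atoms. A fluorine hangs on C9, beside the methylene end C1, and the carbonyl group of an isopropyl ketone hangs on C8, beside the methylene end C2. We write the whole step out: `F[C:9]([CH:5]=[CH2:4])=[CH2:1].CC(C)C(=O)[CH:8]=[CH2:2]>>CC(C)C(=O)[C@@H:8]1[CH2:1][C:9](F)=[CH:5][CH2:4][CH2:2]1`.

Two bonds form, C1-C8 and C4-C2, and a ring of six atoms closes. C5-C9 rises to a double bond, while C4-C5, C9-C1 and C2-C8 each drop to a single bond. The step drawn here, read from left to right, is a Diels-Alder reaction.

How high should the climb be from these structures alone? The forecaster reasoned that the ketone would pull electron density from C2 and C8 and let the diene's termini approach readily. The forecaster judged the net effect of the fluorine on the barrier to be small. It reasoned that joining C1 to C8 was the poorly matched orientation and would elevate the barrier. The forecaster reasoned that trading two pi bonds for two sigma bonds would make the step downhill, and it judged that the isopropyl ketone and the fluorine should not alter this much.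

Before any energy, we agree on terms: the setting, unless another is named: electronic energy, ωB97M-V/def2-TZVP//B3LYP-D3(BJ)/def2-SVP, the gas phase, with a barrier measured from the separated molecules. The calculation gives a 17.3 kcal/mol barrier in electronic energy above the separated molecules at ωB97M-V/def2-TZVP//B3LYP-D3(BJ)/def2-SVP in the gas phase. The blind forecast of 21.0 kcal/mol for the barrier in electronic energy above the separated molecules at ωB97M-V/def2-TZVP//B3LYP-D3(BJ)/def2-SVP in the gas phase proved 3.7 kcal/mol too high.

Now we walk through the kinds of energy. Zero-point energy brings us to a 19.0 kcal/mol barrier in electronic energy with zero-point energy above the separated molecules at ωB97M-V/def2-TZVP//B3LYP-D3(BJ)/def2-SVP in the gas phase. The enthalpy of activation is the enthalpy of the saddle point minus that of the separated molecules. For that quantity we have an 18.2 kcal/mol barrier in enthalpy above the separated molecules at ωB97M-V/def2-TZVP//B3LYP-D3(BJ)/def2-SVP in the gas phase. Free energy then brings a 31.7 kcal/mol barrier in free energy (harmonic, 1 atm) above the separated molecules at ωB97M-V/def2-TZVP//B3LYP-D3(BJ)/def2-SVP in the gas phase. The Grimme treatment of low modes gives a 32.6 kcal/mol barrier in free energy (low modes after Grimme, 1 atm) above the separated molecules at ωB97M-V/def2-TZVP//B3LYP-D3(BJ)/def2-SVP in the gas phase. The change of standard state gives a 29.9 kcal/mol barrier in free energy (harmonic, 1 M) above the separated molecules at ωB97M-V/def2-TZVP//B3LYP-D3(BJ)/def2-SVP in the gas phase and, with those low modes, a 30.7 kcal/mol barrier in free energy (low modes after Grimme, 1 M) above the separated molecules at ωB97M-V/def2-TZVP//B3LYP-D3(BJ)/def2-SVP in the gas phase.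

Where does the step lead? The path's two ends show a reaction energy that comes to -42.2 kcal/mol in electronic energy between the minima at the two ends of the path at B3LYP-D3(BJ)/def2-SVP in the gas phase. The same two ends show a reaction energy that comes to -43.8 kcal/mol in electronic energy between the minima at the two ends of the path at ωB97M-V/def2-TZVP//B3LYP-D3(BJ)/def2-SVP in the gas phase. The separate molecules give a reaction energy that comes to -47.3 kcal/mol in electronic energy between the separate, relaxed molecules of the two sides at ωB97M-V/def2-TZVP//B3LYP-D3(BJ)/def2-SVP in the gas phase. The blind forecast of -37.0 kcal/mol for the reaction energy in electronic energy between the separate, relaxed molecules of the two sides at ωB97M-V/def2-TZVP//B3LYP-D3(BJ)/def2-SVP in the gas phase proved 10.3 kcal/mol too high.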